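The labelled reaction `C[N-:3][N+:6]#[C:7]C(F)(F)F.C1CC[C:4](=[O:5])C1>>C[N:3]1[N:6]=[C:7](C(F)(F)F)[O:5][C:4]12CCCC2` calls for two new bonds, C7-O5 and N3-C4, and for the loss of one bond order in each of the multiple bonds C7-N6 and O5-C4. As drawn, from left to right, this step is a 1,3-dipolar cycloaddition of a nitrile imine to a carbonyl group. The nitrile imine `C[N-:3][N+:6]#[C:7]C(F)(F)F` has a three-atom unit made up of N3, N6 and C7. N3 carries a methyl group and the formal negative charge. N6, the middle atom, carries the formal positive charge and is joined to N3 by a single bond and to C7 by a triple bond. C7 carries a trifluoromethyl group. The partner `C1CC[C:4](=[O:5])C1` is cyclopentanone. Its carbonyl carbon C4 is a member of a ring of five carbon atoms, has a methylene group on each side, and bears no hydrogen; O5 is doubly bonded to it and bears nothing else. The two outer atoms of the three-atom unit are the ones that bond to the carbonyl group: N3 bonds to C4, and C7 bonds to O5. C7-N6 drops to a double bond, O5-C4 drops to a single bond, and the formal charges on N3 and N6 are gone. At the saddle point the reacting atoms N3, N6, C7, O5 and C4 form a ring of five atoms. The product `C[N:3]1[N:6]=[C:7](C(F)(F)F)[O:5][C:4]12CCCC2` contains a new five-membered ring with two nitrogen atoms and one oxygen atom. C4 bears O5, N3 and the two methylene groups, and is the spiro centre shared with the carbocycle.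

Both barriers are electronic energies in the gas phase, counted from the separated molecules, on geometries from B3LYP-D3(BJ)/def2-SVP. This step's barrier is 12.4 kcal/mol at B3LYP/def2-SVP and 5.2 kcal/mol at B3LYP-D3(BJ)/def2-SVP: it moves by -7.2 kcal/mol. Among the 39 steps of its class computed alike the median move is -6.7 kcal/mol; between -8.2 kcal/mol and -4.3 kcal/mol lie eight of ten: this step lies inside that span. For a next step of this class computed alike: add the class's median to the barrier at B3LYP/def2-SVP and allow for 2.4 kcal/mol: in eight of ten or more of these steps the sum lay that near the barrier at B3LYP-D3(BJ)/def2-SVP. On this step itself 12.4 kcal/mol with the median added gives 5.7 kcal/mol, 0.5 kcal/mol from the 5.2 kcal/mol at B3LYP-D3(BJ)/def2-SVP: within that allowance; taken as it is, the barrier at B3LYP/def2-SVP misses that at B3LYP-D3(BJ)/def2-SVP by 7.2 kcal/mol; this step is one of the 39 steps counted.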